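`Cc1ccc([SiH2:5][C:1](C)=[O:8])cc1`

Look at Si5-O8 and Si5-C1 in `Cc1ccc([SiH2:5][C:1](C)=[O:8])cc1>>Cc1ccc([SiH2:5][O:8][C:1]C)cc1`: which of the two has to be made, and which has to be broken? The step drawn here, read from left to right, is a 1,2-shift of silicon from carbon to oxygen in an acylsilane. What do you have on the left? A silane whose silicon, Si5, carries two hydrogens, a benzene ring and the carbonyl carbon C1. The ring has a methyl group para to Si5. C1 bears a second methyl group and a double bond to O8, and O8 has no other partner. You can call that an acetyl group on silicon. What do you have on the right? A neutral carbene. Which bond is new on that side? Si5-O8 forms, and it gives the oxygen a second partner. Which bond is gone? Si5-C1 breaks. What happens between the two atoms of the carbonyl group? C1-O8 drops to a single bond. How many neighbours does C1 have on the product side? Two: the methyl group and O8. You will find no hydrogen on C1, and the drawing gives it two single bonds. O8 is the link between Si5 and C1, with a single bond to each. By reaction energy is meant the difference between the reactant and the product, each at its lowest located minimum; the energies are electronic, in the gas phase; the two levels differ in how the energy is computed, not in the structures: the geometries are those of B3LYP-D3(BJ)/def2-SVP. This step's reaction energy is 32.6 kcal/mol at B3LYP-D3(BJ)/def2-SVP and 29.1 kcal/mol at B3LYP-D3(BJ)/def2-TZVP; the shift is -3.5 kcal/mol. For this class (105 counted steps), shifts run from -4.2 kcal/mol to -3.3 kcal/mol in eight cases of ten, with a median of -3.7 kcal/mol; among those counted, this step lies inside that span. As to a further step of the class, the class's rule gives that step's reaction energy at B3LYP-D3(BJ)/def2-TZVP as the one at B3LYP-D3(BJ)/def2-SVP less 3.7 kcal/mol; 0.5 kcal/mol is the margin, that span's farthest reach from its median; that margin is on the change of level alone. This step by the rule: 32.6 kcal/mol less 3.7 kcal/mol comes to 28.9 kcal/mol, where B3LYP-D3(BJ)/def2-TZVP gives 29.1 kcal/mol; the difference, 0.2 kcal/mol, is inside the margin.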